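`C[N@H+:8](CC#N)[BH3-:7].C1CC[C:2](=[O:4])C1`

The bonds to be made are H8-O4 and H7-C2; the bonds to be broken are H8-N8 and B7-H7. They belong to this reaction: `C[N@H+:8](CC#N)[BH3-:7].C1CC[C:2](=[O:4])C1>>C[N:8](CC#N)[BH2:7].C1CC[CH:2]([OH:4])C1`.

The step drawn here, read from left to right, is a transfer of two hydrogens from an amine borane to a carbonyl group.

Which molecule carries H8 and H7? Both belong to the amine borane `[BH3-:7][N@H+:8](C)CC#N`. Its nitrogen, N8, bears a methyl group, a cyanomethyl group, H8 and B7, and has a formal positive charge. Its boron, B7, bears H7 and two further hydrogens, and has a formal negative charge.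

Which molecule receives them? The receiver is cyclopentanone, `[O:4]=[C:2]1CCCC1`, a ring of five carbons. C2 is the ring carbon of the carbonyl group: it is double-bonded to O4 and joined to two ring methylene groups.

What is new in the products? C2-O4 drops to a single bond. The boron product, `[BH2:7][N:8](C)CC#N`, carries neither formal charge; N8 has three bonds, and B7 bears two hydrogens. In cyclopentanol, `[OH:4][CH:2]1CCCC1`, C2 now bears the former H7, and O4 bears the former H8.

Both barriers are electronic energies in the gas phase, counted from the separated molecules, on geometries from B3LYP-D3(BJ)/def2-SVP.

Between B3LYP/def2-SVP and B3LYP-D3(BJ)/def2-SVP this step's barrier moves by -6.4 kcal/mol: from 11.1 kcal/mol to 4.7 kcal/mol.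

In its class, 63 steps computed alike, the same change comes to -5.8 kcal/mol in the median and to between -6.6 kcal/mol and -4.8 kcal/mol in eight of ten: this step lies inside that span.

Take what B3LYP/def2-SVP gives for the barrier of a next step computed alike, add the class's median, and the result estimates the B3LYP-D3(BJ)/def2-SVP barrier within an allowance of 1.0 kcal/mol: in the class itself that held for eight of ten or more of the steps.

Left as they are, this step's two barriers are 6.4 kcal/mol apart; adding the median gives 5.3 kcal/mol and leaves 0.6 kcal/mol: within the allowance.

This step is not among the 63 steps counted.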